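Which bonds have to be made and which broken, if you read this reaction from left to right: `CC(C)(c1ccco1)[CH:9]=[O+:4][BH3-:8]>>CC(C)(c1ccco1)[CH2:9][O:4][BH2:8]`? The step drawn here, read from left to right, is a hydride shift from boron to carbon in the Lewis adduct of a borane and a carbonyl compound. You make one bond, H8-C9, and you break one, B8-H8. What does the molecule on the left look like? Boron B8 carries three hydrogens, H8 among them, is bonded to O4 and bears the formal negative charge. O4 bears the formal positive charge and is joined to C9 by a double bond. And what sits on C9? It carries one hydrogen of its own and a carbon that bears two methyl groups and a furan ring, attached at the ring position next to the ring oxygen. What do you see at C9 on the right? C9-O4 drops to a single bond, and C9 has two hydrogens, the former H8 and the one it already held. What of the charges? The product has no formal charges: O4 is neutral and bonded to C9 and B8, and B8 is neutral and keeps two hydrogens. Nothing was optimised in a solvent model: the gas-phase geometries are kept, and the energy in such a model is computed on them as they are; the zero of every barrier is the reactant at its lowest located minimum; the level is B3LYP-D3(BJ)/def2-SVP throughout, and the kind of energy is electronic. This step's barrier stands at 15.1 kcal/mol in the gas phase and at 18.6 kcal/mol in a conductor-like polarizable continuum model of acetonitrile; the shift with the change of medium is +3.5 kcal/mol. Among the steps counted for the class, 257 in all, the shift of the barrier has +2.8 kcal/mol as its median and +2.0 kcal/mol to +3.4 kcal/mol as the span of eight in ten; this step, itself counted, lies above that span. If a further step of this class is in question, add 2.8 kcal/mol to the value in the gas phase, and the result estimates that step's barrier in the conductor-like model of acetonitrile; the margin that goes with the estimate is 0.8 kcal/mol (so far does the span reach from its median); the margin tells how well the one medium's barrier can stand in for the other's, nothing on the continuum model's accuracy. With this step's own numbers the rule reads 15.1 kcal/mol plus 2.8 kcal/mol, or 17.9 kcal/mol, beside 18.6 kcal/mol computed in the conductor-like model of acetonitrile, and that leaves 0.7 kcal/mol, inside the margin; the barrier in the gas phase, left as it is, lies 3.5 kcal/mol from the value computed in the conductor-like model of acetonitrile; a step past the span's end nearer the median may still be inside the margin, which goes by the longer side.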